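The bonds that have to be broken in `C[C@@H:7]1[CH:2]=[C:5](c2ccc(F)cc2)[CH2:1][N:9]=[N:8]1>>C/[CH:7]=[CH:2]/[C:5](c1ccc(F)cc1)=[CH2:1].[N:9]#[N:8]` are C7-N8 and C1-N9. As drawn, from left to right, this step is a retro-Diels-Alder loss of dinitrogen from a 3,6-dihydropyridazine to a diene.

The reactant `C[C@@H:7]1[CH:2]=[C:5](c2ccc(F)cc2)[CH2:1][N:9]=[N:8]1` is a six-membered ring of four carbons and two nitrogens, running C7, C2, C5, C1, N9, N8 and back to C7. N8 and N9 are neighbours joined by a double bond, and each has a single bond to one ring carbon: N8 to C7, N9 to C1. C2 and C5 carry the one carbon-carbon double bond of the ring. C7 is a stereocentre, drawn with a defined configuration, and bears a methyl group and a hydrogen. C2 bears one hydrogen. C5 bears a phenyl ring with fluorine para to the point of attachment. C1 is a methylene group with two hydrogens. The two carbons bonded to nitrogen thus differ in what they bear: C7 has the methyl group, C1 has hydrogens alone, and the fluorophenyl group stands on neither of them.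

No pair of atoms that is separate in the reactant is joined in the products, so each remaining change is one of bond order between atoms already bonded. N9-N8 rises to a triple bond, and the two nitrogens leave as `N#N`. C7-C2 rises to a double bond, C5-C1 rises to a double bond, and C2-C5 drops to a single bond. In the diene `[CH2:1]=[C:5](/[CH:2]=[CH:7]/C)c1ccc(F)cc1`, the methyl group on C7 and the carbon C5 on C2 are drawn trans across the new double bond, C7 has ceased to be a stereocentre, and C1 is a methylene end.

Barriers from the reactant at its lowest located minimum, in electronic energy, in the gas phase, on geometries optimised at B3LYP-D3(BJ)/def2-SVP. From M06-2X/def2-TZVP to ωB97M-V/def2-TZVP this step's barrier goes from 11.3 kcal/mol to 12.5 kcal/mol: by +1.2 kcal/mol. In its class, 326 steps computed alike, the same change comes to +1.1 kcal/mol in the median and to between +0.9 kcal/mol and +1.5 kcal/mol in eight of ten: this step lies inside that span. For a next step of this class computed alike: add the class's median to the barrier at M06-2X/def2-TZVP and allow for 0.4 kcal/mol: so near the sum came to the barrier at ωB97M-V/def2-TZVP in eight of ten or more of these steps. For this step the sum is 12.4 kcal/mol and the barrier at ωB97M-V/def2-TZVP 12.5 kcal/mol: 0.1 kcal/mol apart, within the allowance.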